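Groups around the reacting atoms, read off the drawing: `N(C)(c1c(OCc2c(C)cc(cc2C)C)[c:6]c(cc1)N(C[CH:4]=[CH2:8])C(Cc1ccncc1)=O)S(=O)(=O)C>>c1(COc2[c:6]3c(N(C(Cc4ccncc4)=O)C[C@H:4]3[CH2:8])ccc2N(S(=O)(C)=O)C)c(cc(C)cc1C)C`. C6 carries the unpaired electron, and its two ring neighbours bear the amide nitrogen and the ether oxygen. The amide nitrogen also holds the allyl arm, where the internal carbon C4 is double-bonded to the terminal C8. The ether oxygen carries a trimethylbenzyl group, and the next ring carbon along carries a methylated sulfonamide nitrogen. The acyl group on the amide nitrogen ends in a pyridine ring. In kind, the step is a closure of a five-membered ring by an aryl radical on an allyl group. C4-C6 forms and C8-C4 drops to a single bond, and the product has its unpaired electron on C8.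

The forecaster reasoned that an aryl radical would be very reactive. It reasoned that trading an alkene pi bond for a strong carbon-carbon sigma bond should release plenty of energy, so the transition state should be early. Some cost should come from twisting the allyl group and rotating the nitrogen-aryl bond. The forecaster thought an electrophilic radical and an unactivated alkene would give little polar help. An early transition state should also keep the forming C4-C6 bond long.

Next question: how long are the two bonds at the saddle point? The optimised structure has C4-C6 measuring 2.25 Å at the saddle point, beside a C8-C4 distance of 1.35 Å in the transition state. For scale, the reactant has a C8-C4 separation of 1.32 Å at the path's start. The product has C4-C6 measuring 1.52 Å in the path's last minimum and a C8-C4 distance of 1.48 Å at the path's product end. The blind forecast of 2.33 Å for C4-C6 in the transition state turned out 0.08 Å too long.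

Now the energies. The origin of energies and structures is OrbMol v2, which is a neural network potential. Counting starts at the reactant-side minimum, with gas-phase electronic energy. How high is the step? The calculation arrives at a barrier that comes to 6.1 kcal/mol. The blind forecast of 6.0 kcal/mol for the barrier turned out 0.1 kcal/mol too low. On the product side, the computed step comes with a -29.2 kcal/mol reaction energy from the first minimum to the last. The path started from a single initial conformer. The potential was fitted to ωB97M-V with def2-TZVPD.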